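How high is the barrier when the two rings of this molecule turn past one another? The molecule is `c1[c:4]([c:9](-[c:1]2[cH:3]cn[n:5]2[CH3:7])[c:6](cc1)[F:8])[O:10]c1c(C#N)cc(cc1)S(=O)(Nc1ncns1)=O`. The moving part is the bond C1-C9, which joins a five-membered pyrazole ring to a six-membered benzene ring. The step is a biaryl-type turn through the plane. Of the four atoms beside the axis, N5 bears a methyl group, C3 bears a hydrogen, C6 bears a fluorine and C4 bears an ether oxygen. Behind energies and coordinates stands a neural network potential, OrbMol v2. O10 leads on to a further benzene ring that carries a cyano group and a sulfonamide group, and the sulfonamide nitrogen bears a five-membered thiadiazole ring. At the top N5 faces C4 and C3 faces C6. A second flat form, N5 beside C6, was left out.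

The forecaster judged the first contact, the methyl group on N5 pressed against C4 with its ether oxygen, to be the serious one, much as two ortho groups meet in a crowded biaryl. It took the second contact, H3 against F8, as mild and perhaps faintly attractive, yet it saw little room left for the rings to slide apart. With both sides of the benzene ring substituted, it reasoned, the central bond could not bend freely away from the methyl group, and splaying within the plane grew costlier. Two things seemed to soften the climb: the five-membered ring spread its outer bonds wider than a six-membered ring did, carrying the methyl group away from O10, and the small ether oxygen could swing its aryl group aside. The flat form offered little conjugation to set against the strain, and the forecaster settled on a moderate but substantial barrier. For the start it pictured rings strongly twisted yet short of perpendicular, held there by a trace of remaining conjugation and the uneven ortho groups.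

The calculation traces the whole turn, from one minimum over the saddle point to the next. Gas-phase electronic energy is meant, counted from the first minimum. The turn requires a climb of 12.6 kcal/mol to the saddle point. The barrier belongs to a single initial conformer. The end minus the start comes to 0.1 kcal/mol, and the two count as level. The geometry along the path comes next. The angle between the two ring planes reads 2° at the top, against about 65° at the outset and about 65° at the finish. At the top the torsion angle N5-C1-C9-C6 comes to 180°. The atom H7 belongs to the methyl group. At the top, where N5 meets C4, H7···O10 is down to 2.31 Å. At the top, where C3 meets C6, H3···F8 is down to 2.03 Å. Two readings describe the frame around the moving bond. The angle C3-C1-C9 moves from 130° through 125° at the top to 130°. C1-C9 stands at 1.49 Å at the top, against 1.47 Å at the outset and 1.47 Å at the finish. The potential imitates ωB97M-V in def2-TZVPD. The forecast can now be set beside these results. On the barrier the forecaster said 15.0 kcal/mol, which is 2.4 kcal/mol too high. On the twist at the start the forecaster gave 68°, which is about 3° too wide.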